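`COC[C:9]1=[CH:4][CH2:6][N:2]=[N:1][C@H:8]1c1ccccc1`

The two bonds to watch, C6-N2 and C8-N1, are marked in this reaction: `COC[C:9]1=[CH:4][CH2:6][N:2]=[N:1][C@H:8]1c1ccccc1>>COC/[C:9]([CH:4]=[CH2:6])=[CH:8]\c1ccccc1.[N:2]#[N:1]`. Both have to break, and the drawing asks for no new link between atoms that are not already joined. The starting material is a ring of six atoms, with N1 and N2 side by side, N2 bonded to C6 and N1 bonded to C8. C8 also carries the phenyl group, and C9 carries the methoxymethyl group.

As drawn, from left to right, this step is a retro-Diels-Alder loss of dinitrogen from a 3,6-dihydropyridazine to a diene.

Reading the two sides of the drawing, C6-C4 rises to a double bond, C9-C8 rises to a double bond, and C4-C9 drops to a single bond. N1-N2 is drawn double in the ring and triple in the free dinitrogen.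

As somebody who plans reactions, I have two questions for this step. How high is the pass between the ring and the two products? And what becomes of that figure when the level used to score it changes? The calculation located the saddle point and the minima on both sides at B3LYP-D3(BJ)/def2-SVP, and every other level named below is a single point on those geometries.

The level is B3LYP-D3(BJ)/def2-SVP in the gas phase and the energies are given in electronic energy, unless something else is named; a barrier is counted from the reactant at its lowest located minimum. The loss of dinitrogen from this ring comes with a 7.7 kcal/mol barrier in electronic energy above the reactant at its lowest located minimum at B3LYP-D3(BJ)/def2-SVP in the gas phase. The first of the single points brings an 8.0 kcal/mol barrier in electronic energy above the reactant at its lowest located minimum at B3LYP/def2-SVP//B3LYP-D3(BJ)/def2-SVP in the gas phase. Next in line stands a 6.9 kcal/mol barrier in electronic energy above the reactant at its lowest located minimum at B3LYP/6-31G(d)//B3LYP-D3(BJ)/def2-SVP in the gas phase. The remaining single point delivers an 11.4 kcal/mol barrier in electronic energy above the reactant at its lowest located minimum at PBE0-D3(BJ)/def2-SVP//B3LYP-D3(BJ)/def2-SVP in the gas phase.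

What about the far end of the path, with the diene and dinitrogen apart? The geometry's own level assigns the step a reaction energy of -33.5 kcal/mol in electronic energy between the separate, relaxed molecules of the two sides at B3LYP-D3(BJ)/def2-SVP in the gas phase. The first single point brings a reaction energy of -38.1 kcal/mol in electronic energy between the separate, relaxed molecules of the two sides at B3LYP/def2-SVP//B3LYP-D3(BJ)/def2-SVP in the gas phase. Next comes a reaction energy of -37.2 kcal/mol in electronic energy between the separate, relaxed molecules of the two sides at B3LYP/6-31G(d)//B3LYP-D3(BJ)/def2-SVP in the gas phase. The remaining one delivers a reaction energy of -25.4 kcal/mol in electronic energy between the separate, relaxed molecules of the two sides at PBE0-D3(BJ)/def2-SVP//B3LYP-D3(BJ)/def2-SVP in the gas phase.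

Now back to the barrier, and to how each single point sits against the geometry's own level, taken in the same order. As for the dispersion term, at B3LYP-D3(BJ)/def2-SVP, in electronic energy, the D3(BJ) dispersion term moves the barrier, counted from the reactant at its lowest located minimum, by 0.4 kcal/mol, which counts as about the same. Next in line, set against B3LYP-D3(BJ)/def2-SVP, B3LYP/6-31G(d)//B3LYP-D3(BJ)/def2-SVP moves the barrier, counted from the reactant at its lowest located minimum, by 0.8 kcal/mol, which counts as about the same, both in electronic energy in the gas phase. And for the remaining level, set against B3LYP-D3(BJ)/def2-SVP, PBE0-D3(BJ)/def2-SVP//B3LYP-D3(BJ)/def2-SVP raises the barrier, counted from the reactant at its lowest located minimum, by 3.8 kcal/mol, both in electronic energy in the gas phase.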